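Look at what sits on the reacting atoms in `CC/[CH:6]=[N+:2](/C)[O-:3].C1CC1[CH:4]=[CH2:5]>>CC[C@H:6]1[N:2](C)[O:3][C@@H:4](C2CC2)[CH2:5]1`. C6 carries an ethyl group and one hydrogen and is double-bonded to N2. N2 carries a methyl group and O3, with a formal plus charge on N2 and a formal minus charge on O3. C4 carries a cyclopropyl ring, and C5 is the methylene end of the double bond.

The step drawn here, read from left to right, is a 1,3-dipolar cycloaddition of a nitrone to an alkene. C6-C5 forms and O3-C4 forms, while C6-N2 drops to a single bond and C5-C4 drops to a single bond. The product is drawn with a five-membered ring that holds one nitrogen and one oxygen side by side.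

The forecaster reasoned that the ethyl group on C6 gave little electronic activation. It thought the cyclopropyl group would donate a little electron density but would be a weak activator. With neither partner strongly polarized, the frontier orbital gap should be fairly large and the barrier should fall in the range for unactivated partners. The forecaster expected the step to release energy since two pi bonds would become two sigma bonds, even though the nitrone would give up some stabilisation.

For the numbers from here on, the level is ωB97M-V/def2-TZVP//B3LYP-D3(BJ)/def2-SVP in the gas phase, the energies are given in electronic energy and a barrier is counted from the separated molecules, unless something else is named. The calculation gives a 13.6 kcal/mol barrier at ωB97M-V/def2-TZVP//B3LYP-D3(BJ)/def2-SVP in the gas phase, in electronic energy, above the separated molecules. On the height of this climb, the blind forecast of 16.0 kcal/mol for the barrier in electronic energy above the separated molecules at ωB97M-V/def2-TZVP//B3LYP-D3(BJ)/def2-SVP in the gas phase was 2.4 kcal/mol too high.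

The same saddle point has a 15.0 kcal/mol barrier at ωB97M-V/def2-TZVP//B3LYP-D3(BJ)/def2-SVP in the gas phase, in electronic energy with zero-point energy, above the separated molecules. Next comes a 14.3 kcal/mol barrier at ωB97M-V/def2-TZVP//B3LYP-D3(BJ)/def2-SVP in the gas phase, in enthalpy, above the separated molecules. Going to free energy brings a 27.7 kcal/mol barrier at ωB97M-V/def2-TZVP//B3LYP-D3(BJ)/def2-SVP in the gas phase, in free energy (harmonic, 1 atm), above the separated molecules. The low-mode treatment brings a 28.4 kcal/mol barrier at ωB97M-V/def2-TZVP//B3LYP-D3(BJ)/def2-SVP in the gas phase, in free energy (low modes after Grimme, 1 atm), above the separated molecules.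

The standard state of a free energy for dissolved molecules is the reference concentration at which every molecule is counted, set as a molar concentration. On that footing the saddle point carries a 25.8 kcal/mol barrier at ωB97M-V/def2-TZVP//B3LYP-D3(BJ)/def2-SVP in the gas phase, in free energy (harmonic, 1 M), above the separated molecules. With the low-mode treatment it carries a 26.5 kcal/mol barrier at ωB97M-V/def2-TZVP//B3LYP-D3(BJ)/def2-SVP in the gas phase, in free energy (low modes after Grimme, 1 M), above the separated molecules.

All of these stand on the separated molecules as their zero. A second place to start the count brings a 19.1 kcal/mol barrier at ωB97M-V/def2-TZVP//B3LYP-D3(BJ)/def2-SVP in the gas phase, in electronic energy, above the complex of the two partners. Its free-energy counterpart with the low-mode treatment is a 21.5 kcal/mol barrier at ωB97M-V/def2-TZVP//B3LYP-D3(BJ)/def2-SVP in the gas phase, in free energy (low modes after Grimme, 1 atm), above the complex of the two partners.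

Now to where the step leads. The path ends with a reaction energy of -27.8 kcal/mol at ωB97M-V/def2-TZVP//B3LYP-D3(BJ)/def2-SVP in the gas phase, in electronic energy, between the minima at the two ends of the path. The geometry method shows a reaction energy of -21.8 kcal/mol at B3LYP-D3(BJ)/def2-SVP in the gas phase, in electronic energy, between the minima at the two ends of the path. The two sides show a reaction energy of -33.1 kcal/mol at ωB97M-V/def2-TZVP//B3LYP-D3(BJ)/def2-SVP in the gas phase, in electronic energy, between the separate, relaxed molecules of the two sides. The blind forecast of -28.0 kcal/mol for the reaction energy in electronic energy between the separate, relaxed molecules of the two sides at ωB97M-V/def2-TZVP//B3LYP-D3(BJ)/def2-SVP in the gas phase was 5.1 kcal/mol too high.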